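We begin at the reactant end of the path, before any bond has started to change, with the step as drawn: `CO[C@@:1]1(C)[O:4][O:8][O:7][CH2:5]1>>[O:7]=[CH2:5].CO/[C:1](C)=[O+:4]/[O-:8]`. As drawn, from left to right, this step is a cycloreversion of a primary ozonide to a carbonyl oxide and a carbonyl compound. The reactant, `CO[C@:1]1(C)[CH2:5][O:7][O:8][O:4]1`, is a saturated five-membered ring of two carbons and three oxygens. Reading round the ring, C1 is bonded to O4, O4 to O8, O8 to O7, O7 to C5, and C5 back to C1. The three oxygens thus form an unbroken chain with O8 at its centre, and the two ring carbons are bonded directly to each other.

These two carbons carry different groups. C1 bears a methoxy group and a methyl group, so it has no hydrogen and four different neighbours, and the drawing fixes its configuration. C5 is a methylene end with two hydrogens. The methoxy oxygen therefore stands next to C1, one bond out from the ring, whereas C5 carries hydrogen alone outside the ring.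

Two bonds break in this step: C1-C5 breaks between the ring carbons, and O8-O7 breaks within the oxygen chain. No bond forms as drawn. O7-C5, which links the two breaking bonds on one side of the ring, rises to a double bond. On the other side, C1-O4 rises to a double bond, while O4 stays bonded to O8.

C5 and O7 leave as one fragment, the formaldehyde `C=O`, whose carbon keeps both of its hydrogens. C1, O4 and O8 stay joined as the other fragment, the carbonyl oxide `CO/[C:1](C)=[O+:4]/[O-:8]`. This species is neutral overall and is drawn with a formal positive charge on O4 and a formal negative charge on the terminal O8. The reactant as drawn bears no formal charges. C1 keeps its methoxy and methyl groups and has three neighbours in the product, so the stereocentre of the reactant is gone. One molecule enters the step and two leave it. The path runs from the saddle point to the reactant on one side and to the pair of products on the other.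

At B3LYP-D3(BJ)/def2-SVP in the gas phase: electronic energies, counted from the minimum at the reactant end of the path; a bond's progress is the share made of its change in Wiberg bond order between the path's two ends. The barrier comes to 14.2 kcal/mol, the reaction energy to -21.6 kcal/mol. The saddle point in numbers: C1-C5 1.86 Å (bond order 0.53) and O8-O7 2.01 Å (bond order 0.39). 54%: so far, on the mean, the two breaking bonds have come at the saddle point; over 32 steps of the class, computed alike, the median is 54%, and the middle eight tenths run from 53% to 58%: this step lies at that median. These steps split at their median reaction energy, -10.1 kcal/mol: the more downhill half has its saddle points at a median of 54%, the other half at 56%: in this class the bonds have come less far at the saddle points of the more downhill steps; this step is of the more downhill half. Three classes computed alike, in the order of their median reaction energies, each with that median and with the median of how far the bonds have come at its saddle points: 196 steps of the kind a retro-Diels-Alder loss of dinitrogen from the bicyclic adduct of an azine and an alkene: -35.2 kcal/mol, 39%; this step's own class, 32 steps: -10.1 kcal/mol, 54%; 408 steps of the kind a cheletropic loss of sulfur dioxide from a 3-sulfolene to a diene: +1.1 kcal/mol, 54%. Over the steps of this step's class the bond in C1-C5's place is the further along at the saddle point in 0 of every 100, the one in O8-O7's place in 91; in 9 the two are level or no call can be made; in this step O8-O7 is the further along. At the more reliable ωB97M-V/def2-TZVP the median reaction energy for the cheletropic loss of sulfur dioxide from a 3-sulfolene to a diene would be about +14 kcal/mol in place of +1.1 kcal/mol.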